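`C[CH:5](C(N)(N)[C:1](O)=[O:3])[CH2:9][OH:4]`

A ring of six atoms, C5, C1, O3, H4, O4 and C9, carries the bond changes at the saddle point of this step: `C[CH:5](C(N)(N)[C:1](O)=[O:3])[CH2:9][OH:4]>>C[CH:5]1C(N)(N)[C:1]1(O)[OH:3].[O:4]=[CH2:9]`. In the reactant `C[CH:5]([CH2:9][OH:4])C(N)(N)[C:1](=[O:3])O`, C5 bears a methyl group and the hydroxymethyl carbon C9, whose oxygen O4 holds H4. The neighbouring carbon carries two amino groups and the carboxylic acid carbon C1, with its carbonyl oxygen O3. Two bonds form, C5-C1 and O3-H4, and two break, C5-C9 and O4-H4. C9-O4 rises to a double bond, and C1-O3 drops to a single bond. C5-C1 closes a three-membered carbon ring in `C[CH:5]1C(N)(N)[C:1]1(O)[OH:3]`, where C1 bears two hydroxyl groups, and C9 departs with O4 as `C=O`.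

The saddle point and the minima on both sides were optimised at B3LYP-D3(BJ)/def2-SVP in the gas phase; two other levels are single points on those geometries. How high does the saddle point stand above the minimum at the reactant end? How far does that number differ from level to level, and what does each level give for the reaction energy?

What follows is electronic energy at B3LYP-D3(BJ)/def2-SVP in the gas phase wherever nothing else is named, with each barrier counted from the minimum at the reactant end of the path. Taking the levels one functional after another, in electronic energy in the gas phase, the change from B3LYP-D3(BJ)/def2-SVP to B3LYP/def2-SVP//B3LYP-D3(BJ)/def2-SVP moves the barrier, counted from the minimum at the reactant end of the path, by 0.1 kcal/mol, which counts as about the same. For the second single point, in electronic energy in the gas phase, the change from B3LYP-D3(BJ)/def2-SVP to M06-2X/def2-TZVP//B3LYP-D3(BJ)/def2-SVP raises the barrier, counted from the minimum at the reactant end of the path, by 1.4 kcal/mol. For the six-atom ring at the saddle point itself, with the saddle point and the minima on both sides kept as optimised at B3LYP-D3(BJ)/def2-SVP, the barrier in electronic energy above the minimum at the reactant end of the path in the gas phase comes to 71.8 kcal/mol at B3LYP-D3(BJ)/def2-SVP, 72.0 kcal/mol at B3LYP/def2-SVP and 73.3 kcal/mol at M06-2X/def2-TZVP.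

The passage from the open chain to the three-membered ring and the carbonyl fragment has a 48.2 kcal/mol reaction energy in electronic energy between the minima at the two ends of the path at B3LYP-D3(BJ)/def2-SVP in the gas phase. Its counterpart at the next single point is a 45.3 kcal/mol reaction energy in electronic energy between the minima at the two ends of the path at B3LYP/def2-SVP//B3LYP-D3(BJ)/def2-SVP in the gas phase. The remaining single point gives a 47.4 kcal/mol reaction energy in electronic energy between the minima at the two ends of the path at M06-2X/def2-TZVP//B3LYP-D3(BJ)/def2-SVP in the gas phase.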